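In `CC(C)(C)/[CH:1]=[N+:3](/C)[O-:6].FC(F)[C:7]#[CH:5]>>CC(C)(C)[C@@H:1]1[N:3](C)[O:6][CH:5]=[C:7]1C(F)F`, the molecule on the left carries a tert-butyl group and a hydrogen on C1, a methyl group and the formal positive charge on N3, and the formal negative charge on O6. The molecule beside it carries a difluoromethyl group on C7 and a hydrogen on C5.

Which bonds change as drawn? Two bonds form, C1-C7 and O6-C5, C1-N3 drops to a single bond, and C5-C7 drops from a triple to a double bond. The product holds a ring of five atoms: C1, N3, O6, C5 and C7. The tert-butyl group and the difluoromethyl group end up on neighbouring ring atoms. The step drawn here, read from left to right, is a 1,3-dipolar cycloaddition of a nitrone to an alkyne.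

How high is the barrier of this step? To fix the terms, here the level is ωB97M-V/def2-TZVP//B3LYP-D3(BJ)/def2-SVP in the gas phase, energies are told in electronic energy and a barrier is measured from the separated molecules, save where something else is named. The calculation arrives at a 12.0 kcal/mol barrier in electronic energy above the separated molecules at ωB97M-V/def2-TZVP//B3LYP-D3(BJ)/def2-SVP in the gas phase.

What becomes of that number as each term joins the bare electronic energy? Zero-point energy comes in with a 13.0 kcal/mol barrier in electronic energy with zero-point energy above the separated molecules at ωB97M-V/def2-TZVP//B3LYP-D3(BJ)/def2-SVP in the gas phase. Enthalpy brings a 12.6 kcal/mol barrier in enthalpy above the separated molecules at ωB97M-V/def2-TZVP//B3LYP-D3(BJ)/def2-SVP in the gas phase. The free energy stands at a 25.4 kcal/mol barrier in free energy (harmonic, 1 atm) above the separated molecules at ωB97M-V/def2-TZVP//B3LYP-D3(BJ)/def2-SVP in the gas phase. The low-mode treatment gives a 26.5 kcal/mol barrier in free energy (low modes after Grimme, 1 atm) above the separated molecules at ωB97M-V/def2-TZVP//B3LYP-D3(BJ)/def2-SVP in the gas phase.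

Does the standard state matter as well? For a dissolved substance, the standard state of a free energy is a chosen reference concentration, to which every species is referred. The harmonic treatment on this footing has a 23.5 kcal/mol barrier in free energy (harmonic, 1 M) above the separated molecules at ωB97M-V/def2-TZVP//B3LYP-D3(BJ)/def2-SVP in the gas phase. The low-mode treatment on the same footing has a 24.6 kcal/mol barrier in free energy (low modes after Grimme, 1 M) above the separated molecules at ωB97M-V/def2-TZVP//B3LYP-D3(BJ)/def2-SVP in the gas phase.

What do other levels make of the same geometries? With the saddle point and the minima on both sides kept as optimised at B3LYP-D3(BJ)/def2-SVP, the barrier in electronic energy above the separated molecules in the gas phase comes to 6.9 kcal/mol at B3LYP-D3(BJ)/def2-SVP, 12.2 kcal/mol at ωB97X-D/6-311+G(d,p), 9.3 kcal/mol at ωB97X-D/def2-SVP, 14.4 kcal/mol at ωB97X-D/def2-TZVP and 12.0 kcal/mol at ωB97M-V/def2-TZVP. Level by level, set against B3LYP-D3(BJ)/def2-SVP, ωB97X-D/def2-SVP//B3LYP-D3(BJ)/def2-SVP raises the barrier, counted from the separated molecules, by 2.4 kcal/mol; both barriers are in electronic energy in the gas phase. Next, set against B3LYP-D3(BJ)/def2-SVP, ωB97X-D/6-311+G(d,p)//B3LYP-D3(BJ)/def2-SVP raises the barrier, counted from the separated molecules, by 5.3 kcal/mol; both barriers are in electronic energy in the gas phase. Finally, set against B3LYP-D3(BJ)/def2-SVP, ωB97X-D/def2-TZVP//B3LYP-D3(BJ)/def2-SVP raises the barrier, counted from the separated molecules, by 7.5 kcal/mol; both barriers are in electronic energy in the gas phase.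

And the medium? Two continuum models of each of two solvents come last. For the first solvent, at B3LYP-D3(BJ)/def2-SVP, in electronic energy, a conductor-like polarizable continuum model of toluene in place of the gas phase raises the barrier, counted from the separated molecules, by 1.9 kcal/mol, and at B3LYP-D3(BJ)/def2-SVP, in electronic energy, the SMD (solvation model based on density) continuum model of toluene in place of the gas phase raises the barrier, counted from the separated molecules, by 1.7 kcal/mol. For the second solvent, at B3LYP-D3(BJ)/def2-SVP, in electronic energy, a conductor-like polarizable continuum model of acetonitrile in place of the gas phase raises the barrier, counted from the separated molecules, by 3.7 kcal/mol, and at B3LYP-D3(BJ)/def2-SVP, in electronic energy, the SMD (solvation model based on density) continuum model of acetonitrile in place of the gas phase raises the barrier, counted from the separated molecules, by 2.9 kcal/mol.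

Where does the step lead? The step has a reaction energy that comes to -47.7 kcal/mol in electronic energy between the minima at the two ends of the path at B3LYP-D3(BJ)/def2-SVP in the gas phase. It also has a reaction energy that comes to -49.8 kcal/mol in electronic energy between the minima at the two ends of the path at ωB97M-V/def2-TZVP//B3LYP-D3(BJ)/def2-SVP in the gas phase.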